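`C1COC([C@H:1]([CH:8]=[CH2:7])[O:5][C:3]#[N:2])O1`

A: Start with the bonds. N2-C7 forms and O5-C1 breaks, and nothing else is made or cut outright. The reactant is `C1COC([C@H:1]([CH:8]=[CH2:7])[O:5][C:3]#[N:2])O1`: C1 carries the cyanate oxygen O5, the vinyl group through C8, and the dioxolane ring.

B: And the bonds in between?

A: Read them off the drawing. C1-C8 rises to a double bond, C8-C7 drops to a single bond. N2-C3 drops to a double bond, C3-O5 rises to a double bond. The product is the isocyanate `C1COC(/[CH:1]=[CH:8]/[CH2:7][N:2]=[C:3]=[O:5])O1`, with nitrogen on the former vinyl terminus.

B: Trace the reacting atoms for me.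

A: C1, C8, C7, N2, C3, O5, and back to C1. At the saddle point these reacting atoms form a ring of six atoms. The dioxolane takes no part in the bond changes.

B: Where were the structures found?

A: The saddle point and the minima on both sides were optimised at B3LYP-D3(BJ)/def2-SVP; every other level is a single point on those structures.

B: Then the open questions. How high is the barrier at the level of the geometries? And what does going to each of the other levels do to it?

A: The convention before any number: what follows is electronic energy at B3LYP-D3(BJ)/def2-SVP in the gas phase wherever nothing else is named, with each barrier counted from the reactant at its lowest located minimum. Now the shifts, beginning with the levels nearest in name. As a start, set against B3LYP-D3(BJ)/def2-SVP, B3LYP/6-31G(d)//B3LYP-D3(BJ)/def2-SVP moves the barrier, counted from the reactant at its lowest located minimum, by 0.3 kcal/mol, which counts as about the same, both in electronic energy in the gas phase.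

B: And with the other basis set on the same method?

A: There, set against B3LYP-D3(BJ)/def2-SVP, B3LYP-D3(BJ)/def2-TZVP//B3LYP-D3(BJ)/def2-SVP lowers the barrier, counted from the reactant at its lowest located minimum, by 2.7 kcal/mol, both in electronic energy in the gas phase.

B: Now the remaining names.

A: For the next one, set against B3LYP-D3(BJ)/def2-SVP, PBE0-D3(BJ)/def2-TZVP//B3LYP-D3(BJ)/def2-SVP moves the barrier, counted from the reactant at its lowest located minimum, by 0.7 kcal/mol, which counts as about the same, both in electronic energy in the gas phase. Then, set against B3LYP-D3(BJ)/def2-SVP, M06-2X/6-311+G(d,p)//B3LYP-D3(BJ)/def2-SVP raises the barrier, counted from the reactant at its lowest located minimum, by 6.1 kcal/mol, both in electronic energy in the gas phase. Finally, set against B3LYP-D3(BJ)/def2-SVP, ωB97X-D/def2-SVP//B3LYP-D3(BJ)/def2-SVP raises the barrier, counted from the reactant at its lowest located minimum, by 6.2 kcal/mol, both in electronic energy in the gas phase.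

B: What are the barriers themselves?

A: In the calculation, keeping the structures of the saddle point and of the minima on both sides as B3LYP-D3(BJ)/def2-SVP gave them, the barrier in electronic energy above the reactant at its lowest located minimum in the gas phase is 13.9 kcal/mol at B3LYP-D3(BJ)/def2-SVP, 13.6 kcal/mol at B3LYP/6-31G(d), 11.2 kcal/mol at B3LYP-D3(BJ)/def2-TZVP, 20.0 kcal/mol at M06-2X/6-311+G(d,p), 14.6 kcal/mol at PBE0-D3(BJ)/def2-TZVP and 20.1 kcal/mol at ωB97X-D/def2-SVP.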